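`CCO[C:2]1=[C:7](C(=O)OC)[C@@H:9]2O[C@H:4]1[CH:3]=[CH:5]2`

An ethoxy group sits on C2 and an ester group on C7, and these two carbons share a double bond. C2 is bonded to the bridgehead C4, and C7 to the bridgehead C9. One ring oxygen links C4 and C9. The second bridge, C3 and C5, carries a double bond and hydrogen alone.

The step as drawn is `CCO[C:2]1=[C:7](C(=O)OC)[C@@H:9]2O[C@H:4]1[CH:3]=[CH:5]2>>CCO[c:2]1[c:7](C(=O)OC)[cH:9]o[cH:4]1.[CH:5]#[CH:3]`. The step drawn here, read from left to right, is a retro-Diels-Alder loss of an alkyne from a 7-oxanorbornadiene to a furan. Two bonds break as drawn, C9-C5 and C4-C3. C3 and C5 leave as the alkyne, while C2, C7, C9 and C4 stay in the ring with the oxygen.

What can be reasoned from the drawing alone? The forecaster reasoned that the two substituents would make C4-C3 and C9-C5 unequal. A stretching C4-C3 should leave C4 with negative character that would pass through the C7-C2 double bond into the ester carbonyl. C3 would take on partial positive character that the growing triple bond could tolerate. The forecaster judged that C9-C5 would lack an equally good sink. C4-C3 was therefore expected to run ahead of C9-C5. The forecaster expected both bonds to be engaged in one transition state with no intermediate. The forecaster argued that a well stabilised furan side should keep the transition state from being late. It reasoned that ordinary single bonds would have to stretch a long way before that stabilisation would be felt. It concluded that the transition state should be central. The forecaster expected the furan in the making to keep the barrier down for a pericyclic fragmentation.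

Now to the calculation. Energies are given in electronic energy at B3LYP-D3(BJ)/def2-SVP in the gas phase, unless something else is named, and a barrier is counted from the minimum at the reactant end of the path. The bond orders are of Wiberg's kind, in the IAO basis.

What do C9-C5 and C4-C3 look like near the start of the stretch? 3% into the stretch of the path in which the bonds change, the electronic energy at B3LYP-D3(BJ)/def2-SVP in the gas phase stands at 7.2 kcal/mol above the minimum at the reactant end of the path; C9-C5 is 1.61 Å long (bond order 0.93), C4-C3 is 1.71 Å long (0.89).

Where on this stretch does the transition state lie? The transition state comes at 55% of the stretch of the path in which the bonds change. The blind forecast that the transition state would be central does not hold: judged by how far the bond changes have come, the transition state is late.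

How high is that saddle point? The climb comes out as a barrier in electronic energy above the minimum at the reactant end of the path at B3LYP-D3(BJ)/def2-SVP in the gas phase that comes to 42.3 kcal/mol. Beside it stands a barrier in electronic energy above the minimum at the reactant end of the path at ωB97M-V/def2-TZVP//B3LYP-D3(BJ)/def2-SVP in the gas phase that comes to 47.2 kcal/mol. The blind forecast of 30.0 kcal/mol for the barrier in electronic energy above the minimum at the reactant end of the path at B3LYP-D3(BJ)/def2-SVP in the gas phase was 12.3 kcal/mol too low.

Which bond goes ahead, C4-C3 or C9-C5? C4-C3 is half changed at 44% of the stretch of the path in which the bonds change, and C9-C5 is half changed at 49% of that stretch. The blind forecast that C4-C3 would change before C9-C5 along the path stays open: the calculation does not settle it.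

And how many stages are there? The forecast that the path would run in one stage holds: the path runs in one stage.

What remains of C9-C5 and C4-C3 at the close of the stretch? 100% into the stretch of the path in which the bonds change, the electronic energy at B3LYP-D3(BJ)/def2-SVP in the gas phase stands at 29.1 kcal/mol above the minimum at the reactant end of the path; C9-C5 is 2.62 Å long (bond order 0.05), C4-C3 is 2.69 Å long (0.05). At 100% of that stretch the path is not yet at its end: the energy there lies 8.4 kcal/mol above the minimum at the product end of the path. The step has a reaction energy of 20.7 kcal/mol in electronic energy between the minima at the two ends of the path at B3LYP-D3(BJ)/def2-SVP in the gas phase.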